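Read as drawn, the reactant `COC(=O)C[C:9]1=[CH:6][CH:2]=[CH:5][C@:4]1(C)[CH:3]=O` holds a formyl group and a methyl group on one ring carbon, C4, and on the neighbouring ring carbon, C9, a side chain: a methylene group that carries a methyl ester. The product, an isomer of the reactant, is `COC(=O)C[C:9]1=[C:4](C)[C@@H:5]([CH:3]=O)[CH:2]=[CH:6]1`. The step drawn here, read from left to right, is a [1,5]-sigmatropic shift of an acyl group around a cyclopentadiene ring.

The ring of the reactant has five carbon atoms, in the order C4, C9, C6, C2 and C5, and C5 closes the ring back to C4. C4 is the one saturated ring carbon; it bears no hydrogen and is a stereocentre. The other four ring carbons make up a diene, with double bonds C6-C9 and C5-C2 joined through the single bond C2-C6. C6, C2 and C5 each bear one hydrogen. C3 is the carbonyl carbon of the formyl group: it bears one hydrogen and the oxygen, and it is joined to the ring through C3-C4 alone.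

One bond forms and one breaks: C3-C5 forms, and C3-C4 breaks. In the same step, C4-C9 rises to a double bond and C2-C6 rises to a double bond, and C5-C2 and C6-C9 each drop to a single bond. The formyl group stays whole, with its hydrogen and its oxygen on C3. The methyl group stays on C4, the side chain stays on C9, and the ester group has no bond on the list of changes.

The product again has a five-membered ring. Its saturated ring carbon is now C5, a stereocentre that bears a hydrogen and the formyl group. C4 bears the methyl group and belongs to the new double bond to C9, and the other new double bond joins C2 and C6.

In this class one molecule passes through the saddle point; level, geometries and harmonic frequencies: B3LYP-D3(BJ)/def2-SVP; an ideal gas, 298.15 K, 1 atm; barriers count from the reactant at its lowest located minimum. A Gibbs free energy of activation adds to the electronic barrier the changes in zero-point energy, thermal enthalpy and, times minus the temperature, entropy. 14.6 kcal/mol in electronic energy, 13.2 kcal/mol in free energy: a correction of -1.4 kcal/mol. The entropy term alone comes to -0.3 kcal/mol: a single molecule keeps its translation and nearly all its rotation on the way to the saddle point. Four in five of 145 counted reactions of the class show a correction from -1.4 kcal/mol to +0.1 kcal/mol, median -0.6 kcal/mol; here it lies at the lower end of that range. A margin of 0.8 kcal/mol around the electronic barrier less 0.6 kcal/mol took in at least four in five of these reactions: keep it for a further reaction. Here: 14.0 kcal/mol with the median correction, 13.2 kcal/mol by the calculation: 0.8 kcal/mol apart, inside the margin.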